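What becomes of these two molecules, atom by atom, when they join? Let us take it slowly, starting from the groups on the atoms that react, with the whole step as drawn in front of us: `O=[N+]([O-])c1ccc([C:1]#[N+:8][CH2-:4])cc1.FC(F)(F)[C:7]#[N:3]>>O=[N+]([O-])c1ccc([C:1]2=[N:8][CH2:4][N:3]=[C:7]2C(F)(F)F)cc1`. On the left, C1 carries a phenyl ring with a nitro group para to it, and a triple bond joins C1 to N8. N8 bears a formal positive charge, and its other neighbour is the methylene end C4, which bears the formal negative charge. The second molecule, `[N:3]#[C:7]C(F)(F)F`, has a trifluoromethyl group on C7, and a triple bond joins C7 to N3. N3 has no other neighbour. As drawn, from left to right, this step is a 1,3-dipolar cycloaddition of a nitrile ylide to a nitrile.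

On the right stands a single molecule, `O=[N+]([O-])c1ccc([C:1]2=[N:8][CH2:4][N:3]=[C:7]2C(F)(F)F)cc1`, and it holds a five-membered ring with two nitrogen atoms in it. Two bonds form. C1-C7 forms between the carbon with the nitrophenyl group and the carbon with the trifluoromethyl group, and these two substituents now stand on neighbouring ring atoms. C4-N3 forms at the other end of the two molecules, and C4 now lies between two nitrogen atoms, N8 and N3. C7-N3 drops to a double bond, and the triple bond of the ylide is also drawn double on the right; no pair of atoms comes apart. The formal charges on N8 and C4 are gone from the drawing.

Electronic energies in the gas phase are used throughout; by reaction energy is meant the difference between the separate, relaxed molecules of the two sides; the geometries come from B3LYP-D3(BJ)/def2-SVP and stay the same at both levels. This step's reaction energy is -70.0 kcal/mol at B3LYP-D3(BJ)/def2-SVP and -63.4 kcal/mol at B3LYP-D3(BJ)/def2-TZVP: the reaction energy shifts by +6.6 kcal/mol. Over 39 counted steps of this class, the shift has its median at +6.0 kcal/mol; +5.2 kcal/mol to +6.6 kcal/mol holds eight of ten; this step is among those counted and lies at the upper end of that span. On a further step of the class, add 6.0 kcal/mol to the value at B3LYP-D3(BJ)/def2-SVP, and the result estimates that step's reaction energy at B3LYP-D3(BJ)/def2-TZVP, give or take 0.8 kcal/mol, that span's farthest reach from its median; what the margin covers is the shift's spread among the counted steps, not the error of either level. Applied to this step, the rule turns -70.0 kcal/mol into -64.0 kcal/mol (plus 6.0 kcal/mol); the calculation at B3LYP-D3(BJ)/def2-TZVP has -63.4 kcal/mol; the two values lie 0.6 kcal/mol apart, inside the margin. This step's reaction energy is better taken from ωB97M-V/def2-TZVP, which on the same geometries gives -73.6 kcal/mol.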